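In `COC(=O)c1ccc(/[CH:3]=[CH:2]/[CH2:1][O:6][C:4]#[N:8])cc1>>COC(=O)c1ccc([C@@H:3]([CH:2]=[CH2:1])[N:8]=[C:4]=[O:6])cc1`, N8-C3 forms, and O6-C1 breaks. As drawn, from left to right, this step is a [3,3]-sigmatropic rearrangement of an allylic cyanate or thiocyanate to an isocyanate or isothiocyanate.

The reactant is a methyl ester of benzoic acid that carries, on the ring carbon opposite the ester group, a three-carbon allylic chain. C3 is the chain atom bonded to the benzene ring. It bears one hydrogen and is joined by a double bond, drawn trans, to C2, which also bears one hydrogen. C2 is bonded to C1, a methylene carbon, and C1 holds O6. O6 is bonded in turn to C4, and C4 is joined to the terminal N8 by a triple bond, so the cyanate group is attached to the chain through oxygen. Read along the chain, the atoms C3, C2, C1, O6, C4 and N8 stand in an open row, and the two ends of that row, C3 and N8, are the atoms joined by the new bond. Four further bonds change. C2-C3 drops to a single bond and C1-C2 rises to a double bond. C4-O6 rises to a double bond, and N8-C4, a triple bond in the reactant, is a double bond in the product. At the saddle point the reacting atoms form a ring of six atoms. The ester group and the benzene ring take no part in these changes of bond. In the product, C3 is a stereocentre as drawn: it bears hydrogen, the benzene ring, a vinyl group ending in the methylene C1, and the isocyanate nitrogen N8.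

On geometries from B3LYP-D3(BJ)/def2-SVP throughout: electronic energies in the gas phase, with barriers from the reactant at its lowest located minimum. This step's barrier reads 13.5 kcal/mol at B3LYP-D3(BJ)/def2-SVP and 11.0 kcal/mol at B3LYP-D3(BJ)/def2-TZVP, a move by -2.5 kcal/mol. For that change the class's median is -2.1 kcal/mol over 165 steps computed alike; eight of ten lie between -2.6 kcal/mol and -0.8 kcal/mol; this step lies inside that span. What to allow for on a next step of this class computed alike: 1.3 kcal/mol around the barrier at B3LYP-D3(BJ)/def2-SVP with the class's median added, as in eight of ten or more of these steps. On this step itself 13.5 kcal/mol with the median added gives 11.4 kcal/mol, 0.4 kcal/mol from the 11.0 kcal/mol at B3LYP-D3(BJ)/def2-TZVP: within that allowance.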